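One bond has to be made in the step `O(c1[c:4]c(C(NCc2ccc(cc2)F)=O)ncc1)C[CH:7]=[CH2:8]>>c1(CNC(c2[c:4]3c(OC[C@@H:7]3[CH2:8])ccn2)=O)ccc(cc1)F`: C7-C4 forms, and the drawn structures show no bond that breaks. The double bond C8-C7 turns into a single bond. The reaction is a five-membered ring closure by an aryl radical on an allyl group. C4 is the carbon of the pyridine ring that carries neither hydrogen nor substituent; its two ring neighbours are the carbon bearing the amide group and the carbon bearing the allyloxy group. The amide nitrogen carries a fluorobenzyl group. C7 is the inner alkene carbon of the allyl group, one methylene away from the oxygen, and C8 is the terminal alkene carbon. In the product C7 is bonded to C4, to C8 and to that methylene, and C8 is a carbon with an unpaired electron outside the new ring. How close are C7 and C4 in the transition structure, and how far has C8-C7 stretched there? The alkene of the allyl group has a C8-C7 separation of 1.32 Å at the path's start. The saddle point has C7-C4 of length 2.34 Å in the transition state, beside C8-C7 at 1.34 Å in the transition structure. The closed ring has C7-C4 measuring 1.52 Å in the path's last minimum and a C8-C7 distance of 1.49 Å in the path's last minimum. What is the barrier, and how much energy separates the two sides of the step? A neural network potential named OrbMol v2 provided both energies and geometries. Throughout, gas-phase electronic energy is meant, measured from the minimum on the reactant side. For this step the calculation yields a barrier of 2.4 kcal/mol. The step as drawn comes out with a -35.7 kcal/mol reaction energy, from one end of the path to the other. The path was traced from a single starting conformer. The potential imitates ωB97M-V with def2-TZVPD.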